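Both reactants are five-membered rings, drawn as `N[C:5]1=[N:3][N:2]=[N:6]C1` for the amino member and `CN[C:5]1=[N:3][N:2]=[N:6]C1` for the methylamino member. In each ring C5 is doubly bonded to N3, N3 is singly bonded to N2, N2 is doubly bonded to N6, and an unlabelled methylene carbon links N6 back to C5. The exocyclic nitrogen sits directly on C5. The step is written `N[C:5]1=[N:3][N:2]=[N:6]C1>>N[C:5]12C[N:6]1[N:2]=[N:3]2` for the amino member, and the methylamino member runs through the same change of bonds. One bond forms, C5-N6, across the methylene bridge, and these atoms form a ring of three atoms with the methylene carbon at the transition state, while the changing bonds make the larger ring of C5, N3, N2 and N6. In the drawn structures C5-N3 drops to a single bond, N2-N3 rises to a double bond and N2-N6 drops to a single bond. The product, `N[C:5]12C[N:6]1[N:2]=[N:3]2` or `CN[C:5]12C[N:6]1[N:2]=[N:3]2`, is bicyclic, and C5 is shared between its two rings and carries four single bonds.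

The one change between the members is a methyl group in place of a hydrogen on the exocyclic nitrogen. That nitrogen stands on an atom that gains a bond, and the methyl group itself is one atom further out, away from N6.

The forecaster reasoned that the lone pair of the exocyclic nitrogen would stabilise the unsaturated reactant and would be cut off from the ring once C5 turns tetrahedral. A methyl group should make that nitrogen a somewhat better donor, and the forecaster thought that this would steady the reactant more than the transition state. The forecaster argued that the added group would also be pressed at a carbon flanked by two small rings. Both effects were expected to be slight and to leave the amino member with the lower barrier by a narrow gap.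

For everything that follows, energies are given in electronic energy at ωB97M-V/def2-TZVP//B3LYP-D3(BJ)/def2-SVP in the gas phase, unless something else is named, and a barrier is counted from the minimum at the reactant end of the path. On the ordering of the two members, the blind forecast that the amino member would have the lower barrier does not hold: the barrier in electronic energy above the minimum at the reactant end of the path at ωB97M-V/def2-TZVP//B3LYP-D3(BJ)/def2-SVP in the gas phase for the methylamino member, 63.9 kcal/mol, is lower than that for the amino member, 65.5 kcal/mol. Set side by side, the barrier in electronic energy above the minimum at the reactant end of the path at ωB97M-V/def2-TZVP//B3LYP-D3(BJ)/def2-SVP in the gas phase of the methylamino member lies 1.6 kcal/mol below that of the amino member. The blind forecast of 1.5 kcal/mol for the gap by which the amino member would lie below the other, both barriers taken in electronic energy above the minimum at the reactant end of the path at ωB97M-V/def2-TZVP//B3LYP-D3(BJ)/def2-SVP in the gas phase, came out 3.1 kcal/mol too large.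

The geometry's own level is the next check. There the calculation gives a barrier of 67.5 kcal/mol in electronic energy above the minimum at the reactant end of the path at B3LYP-D3(BJ)/def2-SVP in the gas phase for the amino member. Its partner has a barrier of 66.7 kcal/mol in electronic energy above the minimum at the reactant end of the path at B3LYP-D3(BJ)/def2-SVP in the gas phase for the methylamino member.

The end of the step comes next. The closure to the bicycle comes to a reaction energy of 54.8 kcal/mol in electronic energy between the minima at the two ends of the path at ωB97M-V/def2-TZVP//B3LYP-D3(BJ)/def2-SVP in the gas phase for the amino member. The other closure shows a reaction energy of 55.8 kcal/mol in electronic energy between the minima at the two ends of the path at ωB97M-V/def2-TZVP//B3LYP-D3(BJ)/def2-SVP in the gas phase for the methylamino member.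

Now the saddle points themselves, for which the bond orders are of Wiberg's kind, in the IAO basis and the charges are IAO charges, at B3LYP-D3(BJ)/def2-SVP. Along the path, the transition state is central in both members. At the forming bond and its two atoms, the two members are about the same in the C5-N6 distance, the charge on C5 and the charge on N6, all at the transition state.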